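The question is which bonds change in the step `C[C:4]1=[C:7](c2ccncc2)[O:6][C:10](=[O:5])[C:2]1=[O:1]>>C[C:4]([C:7](c1ccncc1)=[O:6])=[C:2]=[O:1].[C-:10]#[O+:5]` and how high its barrier is. In `C[C:4]1=[C:7](c2ccncc2)[O:6][C:10](=[O:5])[C:2]1=[O:1]` a methyl group sits on C4, and a pyridine ring sits on C7, joined through its carbon opposite the ring nitrogen. C7 also bears the ring oxygen O6, and a carbon-carbon double bond joins C4 to C7. Next to C4 stands C2, a carbonyl carbon bearing O1, and C2 is bonded directly to a second carbonyl carbon, C10, which bears O5 and closes the ring through O6. The central ring holds five atoms, four carbons and one oxygen. As drawn, from left to right, this step is a loss of carbon monoxide from a furan-2,3-dione to an alpha-oxoketene.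

Two bonds break, and both end at C10: O6-C10 and C10-C2. That leaves O5 as the sole neighbour of C10. C10-O5 rises to a triple bond, and these two atoms stand apart as `[C-:10]#[O+:5]`, with a formal negative charge on C10 and a formal positive charge on O5. The central ring is gone from the other product, `C[C:4](=[C:2]=[O:1])[C:7](=[O:6])c1ccncc1`, an open chain. Within that chain, O6-C7 rises to a double bond, C4-C7 drops to a single bond and C2-C4 rises to a double bond. C7 is now a ketone carbon bearing O6 and the pyridine ring. C4 bears the methyl group and is joined by a single bond to C7, and C2 is the central carbon of a ketene unit, with double bonds to C4 and O1.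

In this class one molecule passes through the saddle point; level, geometries and harmonic frequencies: B3LYP-D3(BJ)/def2-SVP, gas phase; both barriers count from the reactant at its lowest located minimum. Vibrations keep half a quantum each even at absolute zero: the zero-point energy; its change on the way to the saddle point goes into the barrier. This reaction's barrier: 34.8 kcal/mol in electronic energy, 31.9 kcal/mol with zero-point energy; the correction is -2.9 kcal/mol. Over 313 counted reactions of the class: a median of -2.8 kcal/mol, -3.0 kcal/mol to -2.5 kcal/mol for four in five. Taking 2.8 kcal/mol off the electronic barrier of each of these reactions gave the one with zero-point energy to within 0.3 kcal/mol in at least four cases in five: the margin to keep. Here: 34.8 kcal/mol less 2.8 kcal/mol leaves 32.0 kcal/mol, against 31.9 kcal/mol computed: 0.1 kcal/mol apart, inside the margin.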